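The forecaster could see the structures, the bonds that change, the level and the medium. It could see no number from the calculation. The reaction as drawn is `C/[CH:5]=[CH:4]/[CH:7]=[CH2:6].Clc1ccccc1[CH:1]=[O:9]>>C[C@@H:5]1[CH:4]=[CH:7][CH2:6][C@H:1](c2ccccc2Cl)[O:9]1`.

The step drawn here, read from left to right, is a hetero-Diels-Alder reaction of a diene with a heterodienophile.

Here partner A is `[CH2:6]=[CH:7]/[CH:4]=[CH:5]/C`, which bears C4, C5, C6 and C7, and partner B is `[O:9]=[CH:1]c1ccccc1Cl`, which bears C1 and O9. C5 carries the methyl group and C6 is the unsubstituted end of the diene. C1 carries the chlorophenyl ring. Two bonds form, C6-C1 and C5-O9, and the product holds a ring of six atoms. In the drawing C7-C4 rises to a double bond, while C6-C7, C4-C5 and C1-O9 each drop to a single bond.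

What should the climb to this ring look like from the structures alone? The forecaster reasoned that the carbonyl group would be a weak dienophile. It reasoned that one methyl group would activate the diene only weakly, and it expected both to weigh on the barrier.

The forecaster expected the two new bonds to differ in length at the transition state. It reasoned that C6 would attack the electrophilic carbon C1, so C6-C1 should be the shorter of the two. The forecaster thought that C5-O9 would stay long because an electronegative, weakly polarizable oxygen and a methyl-bearing carbon would be slow to bond. The forecaster concluded that the transition state would be central, with C6-C1 formed in good part and C5-O9 still distant.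

What kind of path connects the two sides? In the calculation, along the path the bonds change in one stage. The saddle point on that path has a single imaginary frequency of 528i cm-1. There the reacting atoms form a ring of six atoms, and the shape is endo.

How long are the new bonds at the saddle point? The optimised structure has C6-C1 at 2.05 Å at the transition state. The forecast of 2.10 Å for C6-C1 is 0.05 Å longer than the calculated value and counts as a hit. The carbon-oxygen bond comes out with C5-O9 at 2.00 Å. The forecast of 2.50 Å for C5-O9 is 0.50 Å longer than the calculated value. For comparison, the finished ring has C6-C1 at 1.55 Å at the product end of the path and C5-O9 at 1.44 Å.

Lengths settled, the next question concerns bond orders and charges, and the charges are IAO charges and the bond orders are of Wiberg's kind, in the IAO basis, at B3LYP-D3(BJ)/def2-SVP.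

How far have the bonds come? The saddle point carries C6-C1 with a bond order of 0.47 at the transition state and C5-O9 with a bond order of 0.38. C6-C1 stands at 48% of its change in bond order, and C5-O9 stands at 40% of its change in bond order. Among the bonds of the old skeleton stand C7-C4 with a bond order of 1.46, C6-C7 with a bond order of 1.38 and C4-C5 with a bond order of 1.40. The carbonyl bond shows C1-O9 with a bond order of 1.39. The two forming bonds have made 44% of their change in bond order on average. The blind forecast that the transition state would be central holds: this is a central transition state.

Does charge pass between the partners on the way up? At this point partner A has given up 0.25 e of charge at the transition state, and partner B has taken up 0.25 e of charge at the transition state. On the atom that meets oxygen, the path runs from -0.09 e on C5 at the reactant end of the path to 0.04 e on C5 at the transition state.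

The remaining questions concern energy, and unless something else is named, an energy here is an electronic energy at M06-2X/def2-TZVP on geometries from B3LYP-D3(BJ)/def2-SVP in the gas phase and a barrier is counted from the separated molecules.

Which frontier orbital pair stands closer? In the calculation, the gap from the HOMO of partner A to the LUMO of partner B at B3LYP-D3(BJ)/def2-SVP, 4.0 eV, is smaller than the gap from the HOMO of partner B to the LUMO of partner A at B3LYP-D3(BJ)/def2-SVP, 6.4 eV.

What does it cost to bring the partners into the shape of the saddle point? Here the electronic distortion energy of partner B at B3LYP-D3(BJ)/def2-SVP in the gas phase, 13.2 kcal/mol, is smaller than that of partner A, 27.9 kcal/mol. Against that cost stands an electronic interaction energy of -25.9 kcal/mol between the two distorted partners at the transition state at B3LYP-D3(BJ)/def2-SVP in the gas phase.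

What does the whole step yield? Its balance is a reaction energy of -27.4 kcal/mol between the separate, relaxed molecules of the two sides, in electronic energy at M06-2X/def2-TZVP//B3LYP-D3(BJ)/def2-SVP in the gas phase.

How high is the barrier on the way there? One figure is a barrier of 15.3 kcal/mol above the separated molecules, in electronic energy at B3LYP-D3(BJ)/def2-SVP in the gas phase. Next comes a barrier of 20.0 kcal/mol above the separated molecules, in electronic energy at M06-2X/def2-TZVP//B3LYP-D3(BJ)/def2-SVP in the gas phase. The blind forecast of 24.0 kcal/mol for the barrier in electronic energy above the separated molecules at M06-2X/def2-TZVP//B3LYP-D3(BJ)/def2-SVP in the gas phase lies 4.0 kcal/mol over the calculated value.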